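In `CC(=O)[C:5]#[N+:3][N-:4]C.N#C[C:9](C#N)=[CH2:8]>>CC(=O)[C:5]1=[N:3][N:4](C)[C:9](C#N)(C#N)[CH2:8]1`, the bonds to be made are C5-C8 and N4-C9, and no link between two atoms is lost outright.

The step drawn here, read from left to right, is a 1,3-dipolar cycloaddition of a nitrile imine to an alkene.

What are the two molecules on the left? The nitrile imine `C[N-:4][N+:3]#[C:5]C(C)=O` has an acetyl group on C5, and C5 is triply bonded to N3. N3 carries the formal positive charge. N4, the next atom along, carries the formal negative charge and a methyl group. The alkene `[CH2:8]=[C:9](C#N)C#N` has the double bond C8-C9, with two hydrogens on C8 and two cyano groups on C9.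

What stands on the right? The product `CC(=O)C1=NN(C)C(C#N)(C#N)C1` is one molecule with a ring of five atoms, three carbons and two nitrogens, and it carries no formal charges.

What becomes of the multiple bonds? C5-N3 is triple in the nitrile imine and double in the product. C8-C9 drops to a single bond.

Which atoms meet? The new bond C5-C8 ties the carbon with the acetyl group to the methylene carbon. The new bond N4-C9 ties the nitrogen with the methyl group to the carbon with the two cyano groups.

The energies are electronic, in the gas phase; a reaction energy is the difference between the separate, relaxed molecules of the two sides; the geometries come from B3LYP-D3(BJ)/def2-SVP and stay the same at both levels.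

This step's reaction energy reads -52.3 kcal/mol at B3LYP/def2-SVP and -60.8 kcal/mol at B3LYP-D3(BJ)/def2-SVP: a shift of -8.5 kcal/mol.

In this class, with 323 steps counted, the median shift is -7.1 kcal/mol, with eight of ten between -9.2 kcal/mol and -5.6 kcal/mol; this step is among those counted and lies inside that span.

On a further step of the class, take 7.1 kcal/mol off the value at B3LYP/def2-SVP, and the result estimates its reaction energy at B3LYP-D3(BJ)/def2-SVP; the margin is 2.1 kcal/mol, that span's farthest reach from its median; that margin is on the change of level alone.

On this step: -52.3 kcal/mol less 7.1 kcal/mol gives -59.4 kcal/mol, against -60.8 kcal/mol at B3LYP-D3(BJ)/def2-SVP; the difference, 1.4 kcal/mol, is inside the margin.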